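`[Cl:6][C:3][Cl:2].Br[C:8]#[CH:4]`

Student: When a carbon bearing two chlorines meets a triple bond bearing a bromine, what happens to the bonds, and what does the path over the top look like?

Tutor: Let us start with what the drawing tells us, before any energy comes in. The carbon C3 carries two chlorines, Cl2 and Cl6, and no other group. Its partner has a triple bond between C4 and C8. C8 carries the bromine and C4 carries a hydrogen, so the two ends of that triple bond differ. Here is the step as drawn: `[Cl:6][C:3][Cl:2].Br[C:8]#[CH:4]>>Br[C:8]1=[CH:4][C@:3]1([Cl:6])[Cl:2]`. The step drawn here, read from left to right, is an addition of a singlet carbene to an alkyne (a cyclopropene forms).

Compare the two sides of the arrow. C3-C4 forms, C3-C8 forms, and C4-C8 drops to a double bond. In the drawing both chlorines stay on C3 and the bromine stays on C8. Nothing leaves: every atom on the left is still there on the right. The product as drawn holds a three-membered ring with one double bond in it. That leaves four things to ask: how many stages the path has, how high it climbs, where its saddle point lies, and how the two new bonds compare.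

Here is what one would expect from the structures alone. The forecaster pictured an unsymmetrical attack, with the empty orbital of the carbene reaching for the pi system of the triple bond. It reasoned that the carbene should sit closer to one alkyne carbon and then pivot to close the second bond. Which end? The forecaster argued that the bromine on C8 would feed the pi system and enhance the orbital coefficient at C4. It expected C3 to engage C4 first and C3-C8 to complete later as the ring closed. The forecaster concluded that both bonds should still form across a single saddle with no intermediate, so the path should have one stage. On the height, the forecaster expected a real barrier above the complex of the two partners because the alkyne pi bond should be stronger than an alkene pi bond. It reasoned that the two chlorines would make the carbene less eager as well. It assumed a strongly exothermic step with long forming bonds at the saddle, so the transition state should lie early.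

Now the calculation takes over, and we walk along the path from the reactant end towards the product end. Two conventions come first. Unless something else is named, an energy here is an electronic energy at B3LYP-D3(BJ)/def2-SVP in the gas phase, and a barrier is counted from the complex of the two partners. The bond orders are of Wiberg's kind, in the IAO basis.

Where does the transition state lie on this path? The transition state lies at 28% of the stretch of the path in which the bonds change. The atom to watch there is C3, and 28% into the stretch of the path in which the bonds change, the electronic energy at B3LYP-D3(BJ)/def2-SVP in the gas phase stands at 5.6 kcal/mol above the complex of the two partners; C3-C4 is 2.64 Å long (bond order 0.24), C3-C8 is 2.18 Å long (0.26).

How high is that saddle point for the step as a whole? The step carries a barrier of 5.6 kcal/mol in electronic energy above the complex of the two partners at B3LYP-D3(BJ)/def2-SVP in the gas phase. Beside it stands a barrier of 9.0 kcal/mol in electronic energy above the complex of the two partners at ωB97M-V/def2-TZVP//B3LYP-D3(BJ)/def2-SVP in the gas phase. The blind forecast of 8.0 kcal/mol for the barrier in electronic energy above the complex of the two partners at B3LYP-D3(BJ)/def2-SVP in the gas phase was 2.4 kcal/mol too high.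

As for where the saddle point sits, the blind forecast that the transition state would be early holds: judged by how far the bond changes have come, the transition state is early.

How do the two new bonds compare at this point? At the transition state, C3-C8 and C3-C4 are about equally far along. C3-C4 reaches half of its change at 46% of the stretch of the path in which the bonds change, and C3-C8 reaches half of its change at 40% of that stretch. Concerning the sequence of these two bonds, the blind forecast that C3-C4 would change before C3-C8 along the path has the numbers leaning against it: they put C3-C8 ahead, though not by enough on every measure for a firm call. For the shape of the whole profile, the forecast that the path would run in one stage holds: the path has a single stage.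

Now turn to the same two bonds on the other side of the saddle: 98% into the stretch of the path in which the bonds change, the electronic energy at B3LYP-D3(BJ)/def2-SVP in the gas phase stands at 55.8 kcal/mol below the complex of the two partners; C3-C4 is 1.72 Å long (bond order 0.83), C3-C8 is 1.44 Å long (1.04). The point at 98% of that stretch is not the path's end: its energy stands 14.3 kcal/mol above the minimum at the product end of the path. The step has a reaction energy in electronic energy between the minima at the two ends of the path at B3LYP-D3(BJ)/def2-SVP in the gas phase that comes to -70.1 kcal/mol.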